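The bromo member: `C[C:6](=[O:1])[CH:4]=[C:3]=[O:2].Br[C:9]#[CH:5]>>C[c:6]1[o:1][c:9](Br)[cH:5][c:3](=[O:2])[cH:4]1`. The trifluoromethyl member: `C[C:6](=[O:1])[CH:4]=[C:3]=[O:2].FC(F)(F)[C:9]#[CH:5]>>C[c:6]1[o:1][c:9](C(F)(F)F)[cH:5][c:3](=[O:2])[cH:4]1`. As drawn, from left to right, either reaction is a [4+2] cycloaddition of an alpha-oxoketene with an alkyne to a 4H-pyran-4-one.

Both reactions start from the same alpha-oxoketene. C6 is a ketone carbon carrying a methyl group and the oxygen O1; C4 carries one hydrogen and is double-bonded to C3, the ketene carbon, which is double-bonded in turn to O2. Both partners are terminal alkynes, with C5 as the end carbon holding its hydrogen and C9 as the inner carbon. The same two bonds form in each reaction: O1-C9 joins the ketone oxygen to the inner alkyne carbon, and C3-C5 joins the ketene carbon to the alkyne's end carbon. As drawn, no bond breaks. O1-C6 drops to a single bond, C6-C4 rises to a double bond and C4-C3 drops to a single bond. C9-C5 goes from triple to double, and O2 stays on C3 as the ring ketone. The one change is the group on C9: bromine in the bromo member, a trifluoromethyl group in the trifluoromethyl member. That group sits directly on an atom that gains a new bond. Each product is a six-membered ring of five carbons and one oxygen. In that ring O1 stands between C6, with its methyl group, and C9, with the changed group.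

The numbers compared are electronic energies in the gas phase; two barriers that lie 1.0 kcal/mol or less apart count as too close to call; both members' barriers are counted from the separated molecules; the geometries come from B3LYP-D3(BJ)/def2-SVP for both levels. At M06-2X/def2-TZVP the barrier is 24.8 kcal/mol for the bromo member and 23.7 kcal/mol for the trifluoromethyl member: the two lie 1.1 kcal/mol apart, and the trifluoromethyl member has the lower barrier. For the bromo member the barrier at ωB97M-V/def2-TZVP is 23.6 kcal/mol, for the trifluoromethyl member it is 22.7 kcal/mol: 0.9 kcal/mol apart, and so too close to call. Set against M06-2X/def2-TZVP, ωB97M-V/def2-TZVP moves the bromo member's barrier by -1.2 kcal/mol and the trifluoromethyl member's by -1.0 kcal/mol; the gap between the two, counted as the trifluoromethyl member's barrier less the bromo member's, changes from -1.1 kcal/mol to -0.9 kcal/mol, by 0.2 kcal/mol. Taking the counted pairs of the class together, 333 pairs of 229 reactions, the same change of level moves a barrier by 0.9 kcal/mol in the median and a pair's gap by 0.3 kcal/mol, sizes without sign; eight of ten gaps move by 0.5 kcal/mol or less; among the 231 pairs with a called gap at M06-2X/def2-TZVP the order is the same at ωB97M-V/def2-TZVP for 212, the other way round for none and too close to call for 19; this pair is one of those counted. If a further pair of this class is in question, the gap at ωB97M-V/def2-TZVP is estimated as the gap at M06-2X/def2-TZVP, plus or minus 0.5 kcal/mol in eight cases of ten; a barrier by itself moves by 0.9 kcal/mol in the median, at least twice as far as a gap (0.3 kcal/mol); the 0.5 kcal/mol comes from the spread of the gaps' moves and holds nothing of the error of either level. Here the gap moves by 0.2 kcal/mol and so lies within the 0.5 kcal/mol that eight of ten keep; the trifluoromethyl member has the lower barrier at M06-2X/def2-TZVP; at ωB97M-V/def2-TZVP the two are too close to call.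

How often such an estimate holds was counted on some computed cases of the class; for further cases it may hold less often.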